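How high is the barrier of the step `C/[N+:2]([CH2-:9])=[CH:1]\[C:4](C)=O.C[C:5]#[C:8]c1ncco1>>C[N:2]1[CH2:9][C:5](C)=[C:8](c2ncco2)[C@@H:1]1[C:4](C)=O` at each of four levels of theory, and how far does each of the other levels stand from the level of the geometry?

Two bonds have to be made, C1-C8 and C9-C5, and no bond is drawn as breaking outright. In the alkyne `C[C:5]#[C:8]c1ncco1` the atoms C5 and C8 share a triple bond; C8-C5 is drawn as a double bond in the product `C[C:4](=O)[C@H:1]1[C:8](c2ncco2)=[C:5](C)[CH2:9][N:2]1C`, and C1-N2 drops from a double to a single bond. In the azomethine ylide `[CH2-:9]/[N+:2](C)=[CH:1]/[C:4](C)=O`, N2 bears a methyl group and the formal positive charge, C9 is a methylene end with the formal negative charge, and C1 carries an acetyl group with C4 as its carbonyl carbon. The new bonds join C1 to C8, the carbon with the oxazole ring, and C9 to C5, the carbon with the methyl group. The atoms N2, C9, C5, C8 and C1 then make up a ring of five atoms, and C1 is a stereocentre in the product. As drawn, from left to right, this step is a 1,3-dipolar cycloaddition of an azomethine ylide to an alkyne.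

The saddle point, with the acetyl carbonyl group s-cis to the C1-N2 bond, and the minima on both sides were optimised at B3LYP-D3(BJ)/def2-SVP in gas phase. Every other level is a single point on those structures. What barrier does each level give? What reaction energy belongs to each? By how much does each other level differ from the level of the optimisation?

Energies are given in electronic energy at B3LYP-D3(BJ)/def2-SVP in the gas phase and a barrier is counted from the complex of the two partners, unless something else is named. The calculation gives this step a barrier that comes to 8.7 kcal/mol in electronic energy above the complex of the two partners at B3LYP-D3(BJ)/def2-SVP in the gas phase. A single point on the optimised structures comes out with a barrier that comes to 10.0 kcal/mol in electronic energy above the complex of the two partners at M06-2X/6-311+G(d,p)//B3LYP-D3(BJ)/def2-SVP in the gas phase. The companion single point with the other basis set yields a barrier that comes to 10.5 kcal/mol in electronic energy above the complex of the two partners at M06-2X/def2-TZVP//B3LYP-D3(BJ)/def2-SVP in the gas phase. The single point with the remaining functional brings a barrier that comes to 6.7 kcal/mol in electronic energy above the complex of the two partners at PBE0-D3(BJ)/def2-TZVP//B3LYP-D3(BJ)/def2-SVP in the gas phase.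

Now the other end of the path, with the ring closed. The optimisation level assigns the step a reaction energy that comes to -62.8 kcal/mol in electronic energy between the minima at the two ends of the path at B3LYP-D3(BJ)/def2-SVP in the gas phase. The single points, in the same sequence, begin with a reaction energy that comes to -64.9 kcal/mol in electronic energy between the minima at the two ends of the path at M06-2X/6-311+G(d,p)//B3LYP-D3(BJ)/def2-SVP in the gas phase. Next comes a reaction energy that comes to -63.4 kcal/mol in electronic energy between the minima at the two ends of the path at M06-2X/def2-TZVP//B3LYP-D3(BJ)/def2-SVP in the gas phase. The sequence closes with a reaction energy that comes to -69.6 kcal/mol in electronic energy between the minima at the two ends of the path at PBE0-D3(BJ)/def2-TZVP//B3LYP-D3(BJ)/def2-SVP in the gas phase.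

How do the barriers stand against the one from the level of the optimisation? Taking the levels in the same sequence, set against B3LYP-D3(BJ)/def2-SVP, M06-2X/6-311+G(d,p)//B3LYP-D3(BJ)/def2-SVP raises the barrier, counted from the complex of the two partners, by 1.3 kcal/mol; both barriers are in electronic energy in the gas phase. With the other basis set, set against B3LYP-D3(BJ)/def2-SVP, M06-2X/def2-TZVP//B3LYP-D3(BJ)/def2-SVP raises the barrier, counted from the complex of the two partners, by 1.8 kcal/mol; both barriers are in electronic energy in the gas phase. For the remaining functional, set against B3LYP-D3(BJ)/def2-SVP, PBE0-D3(BJ)/def2-TZVP//B3LYP-D3(BJ)/def2-SVP lowers the barrier, counted from the complex of the two partners, by 2.0 kcal/mol; both barriers are in electronic energy in the gas phase.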